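`CC(C)C/[CH:5]=[CH:7]/[CH2:6][B:1](Cl)Cl>>CC(C)C[C@H:5]([CH:7]=[CH2:6])[B:1](Cl)Cl`

`C[Si](C)(C)/[CH:5]=[CH:7]/[CH2:6][B:1](Cl)Cl>>C[Si](C)(C)[C@H:5]([CH:7]=[CH2:6])[B:1](Cl)Cl`

Read from left to right, both reactions drawn here are of one class: each is a 1,3-borotropic shift of an allylboron compound.

The one change: the group on C5 is isobutyl in the isobutyl member and trimethylsilyl in the trimethylsilyl member, and every other atom is the same in both. Each reactant has a three-carbon chain, C6, C7 and C5. Boron B1 carries two chlorines and sits on the methylene carbon C6, C6 is singly bonded to C7, and C7 is double-bonded to C5. In the isobutyl member C5 holds a carbon, the methylene of the isobutyl group. In the trimethylsilyl member C5 holds silicon directly, and that silicon bears three methyl groups. The bond changes are the same in both reactions. B1-C5 forms and B1-C6 breaks. C6-C7 rises to a double bond and C7-C5 drops to a single bond. The varied group stands on a reacting atom: C5 gains the bond to boron and keeps its group. Each product has a terminal vinyl unit, C7 double-bonded to the methylene end C6, attached at C5. C5 is now a stereocentre carrying hydrogen, the dichloroboryl group, the vinyl unit and the member's own group.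

The energies in both media rest on the geometries optimised in the gas phase; two barriers that lie 1.0 kcal/mol or less apart count as too close to call; both members' barriers are counted from the reactant at its lowest located minimum; the numbers compared are electronic energies at B3LYP-D3(BJ)/def2-SVP.

In the gas phase the barrier is 24.5 kcal/mol for the isobutyl member and 21.2 kcal/mol for the trimethylsilyl member: the trimethylsilyl member has the lower one, by 3.3 kcal/mol.

For the isobutyl member the barrier in a conductor-like polarizable continuum model of acetonitrile is 21.3 kcal/mol, for the trimethylsilyl member it is 18.4 kcal/mol, a gap of 2.9 kcal/mol with the trimethylsilyl member as the lower.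

The barriers move by -3.2 kcal/mol for the isobutyl member and by -2.8 kcal/mol for the trimethylsilyl member between the gas phase and the conductor-like model of acetonitrile; the gap between the two, counted as the trimethylsilyl member's barrier less the isobutyl member's, changes from -3.3 kcal/mol to -2.9 kcal/mol, by 0.4 kcal/mol.

For the 90 pairs counted in this class, which 91 reactions make up, the sizes of the moves have these medians: 0.5 kcal/mol for a barrier, 0.2 kcal/mol for a gap; for eight of ten gaps the move is 0.4 kcal/mol or less; counted over the 56 pairs whose gap is called in the gas phase: the same order in the conductor-like model of acetonitrile in 54, the other order in none, too close to call in 2; this pair is among those counted.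

If a further pair of this class is in question, the gap in the gas phase carries over to the conductor-like model of acetonitrile as it is, within 0.4 kcal/mol in eight cases of ten; the barriers themselves move at least twice as far: 0.5 kcal/mol in the median against 0.2 kcal/mol; what is counted is how the change of medium carries through a pair, not the error of the continuum model.

This pair's own move of the gap, 0.4 kcal/mol, lies within the 0.4 kcal/mol of eight in ten; and the order stands: the lower barrier is the trimethylsilyl member's in the gas phase and in the conductor-like model of acetonitrile.

How often such an estimate holds was counted on some computed cases of the class; for further cases it may hold less often.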